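In `C[C:8]#[N+:7][O-:9]` the carbon C8 bears a methyl group and is joined through N7 to the terminal oxygen O9; N7 carries the formal positive charge and O9 the negative one. In `O=C/[CH:2]=[CH:6]/C(F)(F)F` the alkene carbon C2 bears the aldehyde group and C6 bears the trifluoromethyl group, the two groups lying trans across the double bond. To reach `C[C:8]1=[N:7][O:9][C@H:2](C=O)[C@H:6]1C(F)(F)F`, C8-C6 forms and O9-C2 forms. The drawn triple bond C8-N7 drops to a double bond, and C6-C2 drops to a single bond. The reacting atoms make up a ring of five atoms at the transition state, and the path followed is the one with the aldehyde carbonyl group s-cis to the reacting double bond.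

The forecaster reasoned that additions of this kind of dipole usually cost little activation. It thought that two withdrawing groups on the alkene would bring the barrier down somewhat. The forecaster expected the demand for space of the trifluoromethyl group and the lost conjugation of the enal to take back part of that help. For the reaction energy, the forecaster argued that trading pi bonding for two new sigma bonds and a ring should release much energy, and it thought that the fluorinated group would subtract only a small amount.

A convention comes before any energy: the level is ωB97M-V/def2-TZVP//B3LYP-D3(BJ)/def2-SVP in the gas phase and the energies are given in electronic energy, unless something else is named; a barrier is counted from the separated molecules. For the saddle point the calculation gives a barrier of 8.6 kcal/mol in electronic energy above the separated molecules at ωB97M-V/def2-TZVP//B3LYP-D3(BJ)/def2-SVP in the gas phase. On the height of that climb, the blind forecast of 12.5 kcal/mol for the barrier in electronic energy above the separated molecules at ωB97M-V/def2-TZVP//B3LYP-D3(BJ)/def2-SVP in the gas phase lies 3.9 kcal/mol over the calculated value. Across the whole step the result is a -48.3 kcal/mol reaction energy in electronic energy between the separate, relaxed molecules of the two sides at ωB97M-V/def2-TZVP//B3LYP-D3(BJ)/def2-SVP in the gas phase. The blind forecast of -42.0 kcal/mol for the reaction energy in electronic energy between the separate, relaxed molecules of the two sides at ωB97M-V/def2-TZVP//B3LYP-D3(BJ)/def2-SVP in the gas phase lies 6.3 kcal/mol over the calculated value.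

The same saddle point carries other numbers once the level of theory is changed: with the saddle point and the minima on both sides kept as optimised at B3LYP-D3(BJ)/def2-SVP, the barrier in electronic energy above the separated molecules in the gas phase comes to 3.0 kcal/mol at B3LYP-D3(BJ)/def2-SVP, 8.9 kcal/mol at M06-2X/6-311+G(d,p), 11.4 kcal/mol at M06-2X/def2-TZVP, 11.4 kcal/mol at ωB97X-D/def2-TZVP and 8.6 kcal/mol at ωB97M-V/def2-TZVP. The shifts come next, one at a time. Set against B3LYP-D3(BJ)/def2-SVP, M06-2X/6-311+G(d,p)//B3LYP-D3(BJ)/def2-SVP raises the barrier, counted from the separated molecules, by 6.0 kcal/mol, both in electronic energy in the gas phase. Set against B3LYP-D3(BJ)/def2-SVP, M06-2X/def2-TZVP//B3LYP-D3(BJ)/def2-SVP raises the barrier, counted from the separated molecules, by 8.5 kcal/mol, both in electronic energy in the gas phase. Set against B3LYP-D3(BJ)/def2-SVP, ωB97X-D/def2-TZVP//B3LYP-D3(BJ)/def2-SVP raises the barrier, counted from the separated molecules, by 8.4 kcal/mol, both in electronic energy in the gas phase.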